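Look at what sits on the reacting atoms in this reaction: `C=CC[N+:9](=[CH2:3])[O-:6].CNC(=O)[CH:8]=[CH2:7]>>C=CC[N:9]1[CH2:3][CH2:7][C@H:8](C(=O)NC)[O:6]1`. As drawn, from left to right, this step is a 1,3-dipolar cycloaddition of a nitrone to an alkene.

What does the left-hand molecule carry? Its nitrogen, N9, bears three things: an allyl group, the methylene carbon C3 joined by a double bond, and the oxygen O6 joined by a single bond. As drawn, N9 carries a formal plus charge and O6 a formal minus charge. The allyl group has a carbon-carbon double bond of its own, and that bond stands unchanged on the right-hand side.

And the partner? It is an acrylamide. C7 is a methylene end with two hydrogens, doubly bonded to C8, and C8 holds one hydrogen and the carbonyl carbon of the amide group. The amide nitrogen bears a methyl group and one hydrogen.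

Which bonds change? Set the ends of the two molecules against each other. The methylene carbon C3 meets the methylene end C7, and C3-C7 forms. The oxygen O6 meets C8, the carbon with the amide group, and O6-C8 forms. C3-N9 drops to a single bond, and C7-C8 drops to a single bond.

What is new on the right? A five-membered ring of N9, C3, C7, C8 and O6, with both formal charges gone. The allyl group remains on N9, and C8, a stereocentre as drawn, now bears O6, C7, the amide group and its hydrogen.

Geometries from B3LYP-D3(BJ)/def2-SVP; on them electronic energies in the gas phase, barriers from the complex of the two partners. A complex of the two molecules lies 11.8 kcal/mol below them at B3LYP-D3(BJ)/def2-SVP, and the saddle point 0.6 kcal/mol below them: counted from the separated molecules the barrier would be negative, so the barriers here count from the complex. The depth of the complex is no sharp number here: in a double-zeta basis close partners borrow each other's basis functions, and that lowers both the complex and the transition state by a few kcal/mol against the separated molecules. Between B3LYP-D3(BJ)/def2-SVP and ωB97M-V/def2-TZVP this step's barrier moves by +4.0 kcal/mol: from 11.2 kcal/mol to 15.2 kcal/mol. Among the 386 steps of its class computed alike the median move is +2.8 kcal/mol; between +1.4 kcal/mol and +4.1 kcal/mol lie eight of ten: this step lies inside that span. A next step of this class computed alike: its barrier at B3LYP-D3(BJ)/def2-SVP plus the class's median, give or take 1.4 kcal/mol, is what to expect at ωB97M-V/def2-TZVP: it held in eight of ten or more of these steps. For this step too the sum came within the allowance: 14.0 kcal/mol, 1.2 kcal/mol from its barrier at ωB97M-V/def2-TZVP; with nothing added the two barriers lie 4.0 kcal/mol apart; this step is itself among the 386 steps counted.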